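`CC[C:3](=[CH2:9])[CH:7]=[O:2].C1C[CH:6]=[CH:4]O1>>CC[C:3]1=[CH:7][O:2][C@@H:4]2OCC[C@@H:6]2[CH2:9]1`

`Cl[C:3](=[CH2:9])[CH:7]=[O:2].C1C[CH:6]=[CH:4]O1>>Cl[C:3]1=[CH:7][O:2][C@H:4]2OCC[C@H:6]2[CH2:9]1`

Taken from left to right as drawn, the one reaction is a hetero-Diels-Alder reaction of a heterodiene with an alkene and so is the other.

The ethyl member and the chloro member have the same ring on the left-hand side: five atoms, one of them an oxygen, with the C6-C4 double bond in the ring and C4 bonded to that oxygen. Beside it, each member has an aldehyde, with O2 double-bonded to C7. C7 is bonded to C3, and C3 is double-bonded to C9, a terminal methylene carbon.

The right-hand side of each reaction is one molecule with two rings fused at C6 and C4: the original five-membered ring and a six-membered ring made up of O2, C7, C3, C9, C6 and C4. Two bonds are there that the left-hand side lacks: C9-C6 forms, and O2-C4 forms. C9-C3, C7-O2 and C6-C4 each drop to a single bond, and C3-C7 rises to a double bond.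

The one group that is changed sits on C3: an ethyl group in the ethyl member, a chlorine atom in the chloro member. On the left-hand side, C3 is the chain carbon between C7 and C9. On the right-hand side, the group is on the same atom, now a member of the six-membered ring. C3 is an atom whose bonds change, and it stands next to C9, which carries the bond to C6.

The reaction energies compared come from the single level B3LYP-D3(BJ)/def2-SVP, for the gas phase; the structures of reactants and products were optimised once, at B3LYP-D3(BJ)/def2-SVP, and their harmonic frequencies come from that level too; lower means more negative or less positive, and a lower member is named only where the two differ by more than 1.0 kcal/mol; a reaction energy is, for both members, the difference between the separate, relaxed molecules of the two sides, left-hand side subtracted from right-hand side; in the free energies the temperature is 298.15 K and each molecule is an ideal gas at 1 atm; where two molecules become one, the free motion of two is traded for vibration in one, and the entropy so lost puts the reaction energy in free energy above the electronic one.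

The ethyl member has a reaction energy of -33.2 kcal/mol in electronic energy, the chloro member one of -36.3 kcal/mol; the chloro member's reaction energy is the lower of the two, by 3.1 kcal/mol.

In free energy the ethyl member shows a reaction energy of -14.3 kcal/mol, the chloro member one of -16.9 kcal/mol, so that the chloro member lies 2.6 kcal/mol lower.

Subtracting the ethyl member's reaction energy from the chloro member's gives the energy of a formal exchange: the chloro member's reaction forwards, the ethyl member's backwards.

The shifts from electronic energy to free energy are +18.9 kcal/mol (the ethyl member) and +19.4 kcal/mol (the chloro member); the difference between the two changes by 0.5 kcal/mol, from -3.1 kcal/mol to -2.6 kcal/mol.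

For 112 pairs from 141 reactions of the class, the median sizes are 19.0 kcal/mol for the shift of a reaction energy and 0.2 kcal/mol for the change of a difference; in eight pairs out of ten the change stays at 0.4 kcal/mol or less; a lower member is named in electronic energy in 76 pairs; in free energy that member stays lower in 69, gives way in none, and the call is too close in 7; this pair is part of that count.

Looking ahead to the next pair of this class, the difference in free energy can be put equal to the one in electronic energy, a rule that is off by 0.4 kcal/mol or less eight times out of ten; the lower member stays the lower in 69 of 76 pairs that can be ranked; the 0.2 kcal/mol of a difference compares with 19.0 kcal/mol for a reaction energy on its own: at least double; agreement between the two settings is counted; the accuracy of the harmonic treatment is a separate matter.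

This pair: a change of 0.5 kcal/mol in the difference, outside the 0.4 kcal/mol that covers eight pairs in ten; and the chloro member keeps the lower reaction energy from electronic energy to free energy.

How often such an estimate holds was counted on some computed cases of the class; for further cases it may hold less often.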